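`C=C/[CH:1]=[N+:9](/C)[O-:8].c1coc(C[C:2]#[CH:6])n1`

Take the ring of five reacting atoms at the saddle point, C1, N9, O8, C6 and C2, and hold it against the reaction as drawn: `C=C/[CH:1]=[N+:9](/C)[O-:8].c1coc(C[C:2]#[CH:6])n1>>C=C[C@@H:1]1[N:9](C)[O:8][CH:6]=[C:2]1Cc1ncco1`.

As drawn, from left to right, this step is a 1,3-dipolar cycloaddition of a nitrone to an alkyne.

What can you read off the two structures? On the left, C1 is double-bonded to N9, and N9 carries a formal positive charge, a methyl group and O8, which holds the formal negative charge. C1 also bears a vinyl group. The other partner has a triple bond, C2-C6. C6 is the terminal carbon with its hydrogen, and C2 bears a methylene group leading to an oxazole ring.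

Which bonds must change? Two bonds form, C1-C2 and O8-C6. C1-N9 drops to a single bond, and C2-C6 drops to a double bond. The product is a five-membered ring of C1, N9, O8, C6 and C2, with the vinyl group on C1 and the methyl group on N9.

So what is open? How high is the barrier, what is the reaction energy, and how far do these two numbers differ from one level to the next?

The saddle point and the minima on both sides were optimised at B3LYP-D3(BJ)/def2-SVP in the gas phase. Every other level you meet here is a single point on those geometries. The level here is B3LYP-D3(BJ)/def2-SVP in the gas phase and the kind of energy electronic energy, save where another is named; a barrier is measured from the separated molecules.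

Start at the geometry's own level. The calculation finds a barrier of 7.7 kcal/mol at B3LYP-D3(BJ)/def2-SVP in the gas phase, in electronic energy, above the separated molecules. Over the whole step you have a -45.2 kcal/mol reaction energy at B3LYP-D3(BJ)/def2-SVP in the gas phase, in electronic energy, between the separate, relaxed molecules of the two sides.

Now leave the dispersion term out, and you are at B3LYP/def2-SVP. What comes out? The saddle point now stands at a barrier of 17.2 kcal/mol at B3LYP/def2-SVP//B3LYP-D3(BJ)/def2-SVP in the gas phase, in electronic energy, above the separated molecules. The two sides of the step are separated by a -37.0 kcal/mol reaction energy at B3LYP/def2-SVP//B3LYP-D3(BJ)/def2-SVP in the gas phase, in electronic energy, between the separate, relaxed molecules of the two sides. At B3LYP-D3(BJ)/def2-SVP, in electronic energy, the D3(BJ) dispersion term lowers the barrier, counted from the separated molecules, by 9.5 kcal/mol.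

What about the basis set? Keep the dispersion term and take B3LYP-D3(BJ)/def2-TZVP. This single point yields a barrier of 13.6 kcal/mol at B3LYP-D3(BJ)/def2-TZVP//B3LYP-D3(BJ)/def2-SVP in the gas phase, in electronic energy, above the separated molecules. For the step as a whole it yields a -37.0 kcal/mol reaction energy at B3LYP-D3(BJ)/def2-TZVP//B3LYP-D3(BJ)/def2-SVP in the gas phase, in electronic energy, between the separate, relaxed molecules of the two sides. With B3LYP-D3(BJ)/def2-SVP as the reference, B3LYP-D3(BJ)/def2-TZVP//B3LYP-D3(BJ)/def2-SVP gives a barrier, counted from the separated molecules, that is 5.9 kcal/mol higher, in electronic energy in the gas phase.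

Next comes another level, M06-2X/6-31G(d). Here you read a barrier of 8.4 kcal/mol at M06-2X/6-31G(d)//B3LYP-D3(BJ)/def2-SVP in the gas phase, in electronic energy, above the separated molecules. Product and reactants stand apart by a -51.2 kcal/mol reaction energy at M06-2X/6-31G(d)//B3LYP-D3(BJ)/def2-SVP in the gas phase, in electronic energy, between the separate, relaxed molecules of the two sides. With B3LYP-D3(BJ)/def2-SVP as the reference, M06-2X/6-31G(d)//B3LYP-D3(BJ)/def2-SVP moves the barrier, counted from the separated molecules, by no more than 0.7 kcal/mol, which counts as about the same, in electronic energy in the gas phase.

And the last level, ωB97M-V/def2-TZVP? The same geometries now carry a barrier of 12.3 kcal/mol at ωB97M-V/def2-TZVP//B3LYP-D3(BJ)/def2-SVP in the gas phase, in electronic energy, above the separated molecules. Across the step you find a -46.5 kcal/mol reaction energy at ωB97M-V/def2-TZVP//B3LYP-D3(BJ)/def2-SVP in the gas phase, in electronic energy, between the separate, relaxed molecules of the two sides. With B3LYP-D3(BJ)/def2-SVP as the reference, ωB97M-V/def2-TZVP//B3LYP-D3(BJ)/def2-SVP gives a barrier, counted from the separated molecules, that is 4.6 kcal/mol higher, in electronic energy in the gas phase.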